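Student: In `C[C:6](=O)[O:5]/[CH:4]=[CH:9]\[C:7](c1cc(F)cc(F)c1)=[O:8]>>C[C:6](=O)[O:8]/[C:7](c1cc(F)cc(F)c1)=[CH:9]\[CH:4]=[O:5]`, how does the acetyl group get from one oxygen to the other, and what does that cost?

Tutor: The forecaster's first thought on seeing these structures was of an acetyl group walking across the conjugated chain from one end to the other. Let us give that move its proper name before we go on. As drawn, from left to right, this step is a 1,5-shift of an acyl group between the two oxygens of an enol ester of a 1,3-dicarbonyl compound.

Now read the drawing slowly, atom by atom. In the reactant, C6 is the carbonyl carbon of the acetyl group and is bonded to O5. O5 is bonded to C4, C4 is double-bonded to C9, and C9 is joined to C7. C7 carries the ketone oxygen O8 and a phenyl ring with two fluorines. In the product, O8 carries the acetyl group and C4 has become an aldehyde carbon. So O8-C6 forms and O5-C6 breaks. Along the chain, C4-O5 rises to a double bond and O8-C7 drops to a single bond. In the same step C7-C9 rises to a double bond and C9-C4 drops to a single bond.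

From here, follow the forecaster, who had only this drawing to go on. The forecaster judged the step to be close to thermoneutral, with neither side strongly favoured. A transfer of that kind should pass through a nearly symmetric transition state, and the forecaster expected it to sit centrally along the path. The forecaster expected both partial bonds to C6 to be stretched by a similar amount. It expected O5-C6 to be marginally the shorter of the two because it thought the starting ester slightly the more stabilised form, but this reasoning runs Hammond's postulate backwards: a more stable reactant points to a later transition state and a longer breaking bond. For the cost, the forecaster reasoned that C6 must give up its ester stabilisation with O5 before gaining any with O8. It thought that two partially bonded oxygens on one carbon would also cost energy. The forecaster inferred a figure for the barrier from these costs.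

Now let us turn to the calculation, taking the geometry first. The two ends of the path give us our reference: the starting ester has an O5-C6 distance of 1.40 Å at the reactant end of the path, and the new ester has an O8-C6 distance of 1.40 Å at the product end of the path. Between them the calculation locates a saddle point with a single imaginary frequency of 387i cm-1. Of the stretching of the two forming and breaking bonds in the imaginary mode, O8-C6 makes up 45%, and of the stretching of the two forming and breaking bonds in the imaginary mode, O5-C6 makes up 55%.

Take the bond to the incoming oxygen. The optimised structure has an O8-C6 distance of 1.77 Å at the transition state. The forecast of 1.97 Å for O8-C6 is 0.20 Å longer than the calculated value. The bond to the departing oxygen comes with an O5-C6 distance of 1.78 Å. The forecast of 1.93 Å for O5-C6 is 0.15 Å longer than the calculated value and counts as a hit. Side by side, O8-C6 at the transition state, 1.77 Å, and O5-C6, 1.78 Å, are about the same.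

Bond orders and charges come next, and a word on what they mean here: the bond orders are of Wiberg's kind, in the IAO basis and the charges are IAO charges, at B3LYP-D3(BJ)/def2-SVP. The two partial bonds at C6 show an O8-C6 bond order of 0.45 at the transition state and an O5-C6 bond order of 0.44. Along the carbon chain there is a C7-C9 bond order of 1.33 beside a C9-C4 bond order of 1.38. Where the oxygens meet the chain, the values are a C4-O5 bond order of 1.45 and an O8-C7 bond order of 1.39.

The charges come next, each atom at both points. The departing oxygen appears as O5 with a charge of -0.32 e at the reactant end of the path and as O5 with a charge of -0.38 e at the transition state. The incoming one appears as O8 with a charge of -0.44 e at the reactant end of the path and as O8 with a charge of -0.40 e at the transition state. The migrating carbon appears as C6 with a charge of 0.55 e at the reactant end of the path and as C6 with a charge of 0.55 e at the transition state.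

So how far along is the saddle point? O8-C6 stands at 46% of its change in bond order, and O5-C6 stands at 54% of its change in bond order. On average the two forming and breaking bonds stand at 50% of their change in bond order. The calculation also assigns a synchronicity of 0.93 at the transition state. The blind forecast that the transition state would be central holds: this is a central transition state. Along the path the bonds change in one stage.

That leaves your question about cost, and for that we need a convention: energies are given in electronic energy at ωB97X-D/def2-TZVP//B3LYP-D3(BJ)/def2-SVP in the gas phase, unless something else is named, and a barrier is counted from the minimum at the reactant end of the path. Between the two ends of the path stands a reaction energy in electronic energy between the minima at the two ends of the path at ωB97X-D/def2-TZVP//B3LYP-D3(BJ)/def2-SVP in the gas phase that comes to 0.9 kcal/mol.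

You may also ask what a surrounding medium does to the climb. Going from the gas phase to a conductor-like polarizable continuum model of acetonitrile at B3LYP-D3(BJ)/def2-SVP, in electronic energy, raises the barrier, counted from the reactant at its lowest located minimum, by 1.5 kcal/mol. With the other acetonitrile model, going from the gas phase to the SMD (solvation model based on density) continuum model of acetonitrile at B3LYP-D3(BJ)/def2-SVP, in electronic energy, moves the barrier, counted from the reactant at its lowest located minimum, by 0.6 kcal/mol, which counts as about the same. Going from the gas phase to a conductor-like polarizable continuum model of toluene at B3LYP-D3(BJ)/def2-SVP, in electronic energy, moves the barrier, counted from the reactant at its lowest located minimum, by 0.9 kcal/mol, which counts as about the same. With the other toluene model, going from the gas phase to the SMD (solvation model based on density) continuum model of toluene at B3LYP-D3(BJ)/def2-SVP, in electronic energy, moves the barrier, counted from the reactant at its lowest located minimum, by 0.2 kcal/mol, which counts as about the same.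

As for the climb itself, with the saddle point and the minima on both sides kept as optimised at B3LYP-D3(BJ)/def2-SVP, the barrier in electronic energy above the minimum at the reactant end of the path in the gas phase comes to 12.3 kcal/mol at B3LYP-D3(BJ)/def2-SVP, 11.6 kcal/mol at B3LYP-D3(BJ)/6-31G(d), 12.6 kcal/mol at PBE0-D3(BJ)/def2-SVP, 15.0 kcal/mol at ωB97X-D/6-311+G(d,p) and 15.3 kcal/mol at ωB97X-D/def2-TZVP. The blind forecast of 31.0 kcal/mol for the barrier in electronic energy above the minimum at the reactant end of the path at ωB97X-D/def2-TZVP//B3LYP-D3(BJ)/def2-SVP in the gas phase lies 15.7 kcal/mol over the calculated value.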